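`FC(F)(F)[C:8]([O:5][CH2:7][C:9](Br)=[CH2:3])=[NH:4]`

I start with the groups on the reacting atoms. The trifluoromethyl group sits on C8. C8 is bonded to O5 and doubly bonded to N4, and N4 carries one hydrogen. O5 is bonded to the methylene carbon C7. C7 is bonded to C9. C9 carries the bromine and is doubly bonded to the methylene end C3. Now the whole step as drawn: `FC(F)(F)[C:8]([O:5][CH2:7][C:9](Br)=[CH2:3])=[NH:4]>>FC(F)(F)[C:8](=[O:5])[NH:4][CH2:3][C:9](Br)=[CH2:7]`. I read it off atom by atom. N4-C3 forms. O5-C7 breaks. C8-O5 rises to a double bond. C7-C9 rises to a double bond. N4-C8 drops to a single bond. C9-C3 drops to a single bond. The bromine stays on C9, and the trifluoromethyl group stays on C8. The step drawn here, read from left to right, is a [3,3]-sigmatropic rearrangement of an allylic imidate to an amide (the Overman type). Counting O5, C7, C9, C3, N4 and C8, I get a ring of six atoms at the transition state, and its shape is a chair.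

What can be said from the structures alone? The forecaster reasoned that an imidate going over to a much more stable amide should be strongly exothermic, so the transition state should be early. The forecaster thought the trifluoromethyl group on C8 would weaken O5-C7. It reasoned that the bromine on C9 would stabilise positive character on the allylic carbons, which is probably mistaken: on the middle carbon of an allyl unit, bromine withdraws electrons inductively and cannot donate to the charged ends by resonance. The forecaster concluded that O5-C7 would break before N4-C3 would form. The forecaster expected a single stage with one transition state and no intermediate. It judged that both groups would moderately lower the cost. The forecaster guessed a barrier typical of thermal shifts of activated imidates.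

Now I walk the path from the reactant end. What follows is electronic energy at B3LYP-D3(BJ)/def2-SVP in the gas phase, with each barrier counted from the minimum at the reactant end of the path, wherever nothing else is named. The bond orders are of Wiberg's kind, in the IAO basis and the charges are IAO charges. I keep my eye on N4-C3 and O5-C7. 3% of the way along the stretch of the path in which the bonds change, the electronic energy at B3LYP-D3(BJ)/def2-SVP in the gas phase lies 19.7 kcal/mol above the minimum at the reactant end of the path; N4-C3 measures 2.48 Å (bond order 0.05), O5-C7 measures 1.50 Å (0.85).

Where does the transition state lie? The transition state is reached at 42% of the stretch of the path in which the bonds change. The blind forecast that the transition state would be early does not hold: judged by how far the bond changes have come at the transition state, 44% on average (under 40% early, over 60% late), the transition state is central; the per cent of the stretch says where it lies on the way, which is another measure.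

Next I take the height of the climb. In the calculation the step carries a barrier of 38.4 kcal/mol above the minimum at the reactant end of the path, in electronic energy at ωB97M-V/def2-TZVP//B3LYP-D3(BJ)/def2-SVP in the gas phase. The path itself shows a barrier of 34.3 kcal/mol above the minimum at the reactant end of the path, in electronic energy at B3LYP-D3(BJ)/def2-SVP in the gas phase. The blind forecast of 30.0 kcal/mol for the barrier in electronic energy above the minimum at the reactant end of the path at B3LYP-D3(BJ)/def2-SVP in the gas phase proved 4.3 kcal/mol too low.

Now the timing of the two bond changes. The blind forecast that O5-C7 would change before N4-C3 along the path stays open: the calculation does not settle it. On the shape of the path, the forecast that the path would run in one stage holds: along the path the bonds change in one stage.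

I return to N4-C3 and O5-C7. 96% of the way along the stretch of the path in which the bonds change, the electronic energy at B3LYP-D3(BJ)/def2-SVP in the gas phase lies 7.3 kcal/mol above the minimum at the reactant end of the path; N4-C3 measures 1.54 Å (bond order 0.91), O5-C7 measures 2.38 Å (0.04). At 96% of that stretch the path is not yet at its end: the energy there lies 27.2 kcal/mol above the minimum at the product end of the path. The calculation gives a reaction energy that comes to -19.9 kcal/mol between the minima at the two ends of the path, in electronic energy at B3LYP-D3(BJ)/def2-SVP in the gas phase.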